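`CC(=O)/[CH:7]=[N+:1](/C)[O-:4].C1CC1[C:9]#[CH:2]>>CC(=O)[C@@H:7]1[N:1](C)[O:4][C:9](C2CC2)=[CH:2]1`

`CC(=O)/[CH:7]=[N+:1](/C)[O-:4].CO[C:9]#[CH:2]>>CO[C:9]1=[CH:2][C@@H:7](C(C)=O)[N:1](C)[O:4]1`

The pair shown is made of two reactions of a single class: each time, from left to right as drawn, a 1,3-dipolar cycloaddition of a nitrone to an alkyne.

Both reactions have one and the same nitrone on the left-hand side: C7 is double-bonded to N1, and O4 sits on N1, with the formal plus charge on N1 and the formal minus charge on O4. In the cyclopropyl member this nitrone stands beside an alkyne with the triple bond C2-C9, and in the methoxy member beside a different alkyne with a triple bond between the same labelled atoms. In each alkyne, C2 is the end carbon and carries a hydrogen. The right-hand side of each member is one molecule, holding a ring of five atoms: C7, N1, O4, C9, C2. It has two bonds that the left-hand side lacks, C7-C2 and O4-C9. No bond between labelled atoms is gone altogether. C7-N1 drops to a single bond, C2-C9 is a double bond on the right-hand side, and the formal charges on N1 and O4 are gone. The one group that is changed stands on C9: a cyclopropyl ring in the cyclopropyl member, joined through one of its carbons, and a methoxy group in the methoxy member, joined through its oxygen. On both sides of each reaction this group sits directly on C9, an atom whose bonds change.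

The same structures, those optimised at B3LYP-D3(BJ)/def2-SVP, are used at both levels; reaction energies are ranked with their signs, the more negative being the lower, and not ranked at 1.0 kcal/mol or less apart; either member's reaction energy is a difference between the separate, relaxed molecules of the two sides: right-hand side less left-hand side; neither the kind of energy nor the medium changes: each number is an electronic reaction energy in the gas phase.

For the reaction energy at M06-2X/def2-TZVP the calculation returns -48.3 kcal/mol for the cyclopropyl member and -58.6 kcal/mol for the methoxy member; the difference comes to 10.3 kcal/mol, and the lower value belongs to the methoxy member.

At ωB97M-V/def2-TZVP, -51.5 kcal/mol is computed as the reaction energy of the cyclopropyl member, -62.0 kcal/mol as that of the methoxy member; the difference comes to 10.5 kcal/mol, and the lower value belongs to the methoxy member.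

The difference, the methoxy member's reaction energy less the cyclopropyl member's, is what a formal exchange would cost or give: the methoxy member's reaction forwards together with the cyclopropyl member's backwards.

Putting ωB97M-V/def2-TZVP in place of M06-2X/def2-TZVP shifts the cyclopropyl member's reaction energy by -3.2 kcal/mol and the methoxy member's by -3.4 kcal/mol; with its sign, the difference is -10.3 kcal/mol before and -10.5 kcal/mol after the change, 0.2 kcal/mol apart.

From 451 reactions of this class 474 pairs were formed and counted: by size, reaction energies shift by 2.8 kcal/mol in the median and differences change by 0.3 kcal/mol; eight in ten differences change by no more than 0.6 kcal/mol; for the 319 pairs that can be ranked at M06-2X/def2-TZVP, the ranking at ωB97M-V/def2-TZVP is the same in 298, reversed in none and too close to call in 21; this pair was itself counted for the class.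

Looking ahead to the next pair of this class, estimate the difference at ωB97M-V/def2-TZVP by the one at M06-2X/def2-TZVP; eight times out of ten the two lie within 0.6 kcal/mol; the ranking is kept in 298 of 319 ranked pairs; a difference changes by 0.3 kcal/mol in the median, a reaction energy on its own shifts by 2.8 kcal/mol: at least twice as much; the counts compare one setting with the other and give no verdict on either level.

This pair: a change of 0.2 kcal/mol in the difference, within the 0.6 kcal/mol that covers eight pairs in ten; the methoxy member stays the lower member, at M06-2X/def2-TZVP and at ωB97M-V/def2-TZVP.

How often such an estimate holds was counted on some computed cases of the class; for further cases it may hold less often.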